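The acid `C=[C:4]([C:7]#N)[C:2](=[O:3])O` holds its reacting atoms in two neighbouring groups: C4 bears a methylene group through a carbon-carbon double bond and a cyano group through C7, and next to it stands the carboxylic acid carbon C2, with a hydroxyl group and the carbonyl oxygen O3. The step as drawn is `C=[C:4]([C:7]#N)[C:2](O)=[O:3]>>C=[C:4]=[C:2](O)[O:3][C:7]#N`. The steps classed with this one are steps that start from one molecule, taken from two public data sets and computed anew; they share one pattern of bonds with it: a carbon-oxygen bond forms, a carbon-carbon bond breaks, a carbon-carbon single bond becomes a double bond and a carbon-oxygen double bond becomes a single bond. The sorting looks at the changing bonds and at which of them share an atom, at nothing beyond in the molecule; the members hold up to 10 non-hydrogen atoms. In this molecule the four reacting atoms make up a chain of C7, C4, C2 and O3, whose two ends are not bonded to each other. C7 is bonded to C4 and, by a triple bond, to nitrogen; O3 is bonded to C2 alone, and C4 carries no hydrogen. The new bond C7-O3 joins the two ends of that chain, and C4-C7 breaks in the same step. C2-C4 rises to a double bond, and C2-O3 drops to a single bond. At the saddle point the reacting atoms form a ring of four atoms. The product `C=[C:4]=[C:2](O)[O:3][C:7]#N` is an allene with C4 at its centre, where C4 now carries two carbon-carbon double bonds and no other substituent. C2 bears the hydroxyl group and O3, and O3 now bears the cyano group through C7. Measured from the minimum at the reactant end of the path, the two barriers share one level, B3LYP-D3(BJ)/def2-SVP, which also gave geometries and harmonic frequencies; the gas counts as ideal, 1 atm, 298.15 K; in this class one molecule passes through the saddle point. The Gibbs free energy of activation is the electronic barrier plus the changes in zero-point energy and thermal enthalpy, plus the entropy term, which is minus the temperature times the change in entropy. This step's barrier is 97.3 kcal/mol in electronic energy and 95.7 kcal/mol in free energy: a correction of -1.6 kcal/mol. Counted over 244 of the class's steps, the correction has a median of -1.8 kcal/mol; the middle four fifths reach from -3.2 kcal/mol to -0.4 kcal/mol; the step told here lies inside that range. A margin of 1.4 kcal/mol around the electronic barrier less 1.8 kcal/mol took in at least four in five of these steps: keep it for a further step. 97.3 kcal/mol less 1.8 kcal/mol leaves 95.5 kcal/mol; computed: 95.7 kcal/mol; the gap, 0.2 kcal/mol, lies inside the margin.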